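`C=[CH:6][C:2]([N:3]1[CH2:1][C@@H](c2c(Cl)c(-c3ccc(Oc4ccc(Cl)c(Cl)c4)c(OC)c3)c3c(N)ncnn23)CC[CH2:4]1)=[O:5]`

A pyrrole ring fused to a triazine ring, the two sharing a bridgehead nitrogen, forms the core of this molecule. The triazine ring carries an amino group. The pyrrole ring carries a chlorine, a benzene ring and a piperidine ring, the last joined through the ring carbon next to C1. The benzene ring bears a methoxy group and an oxygen link to a dichlorophenyl ring, and the piperidine nitrogen N3 bears an acryloyl group.

`C=[CH:6][C:2]([N:3]1[CH2:1][C@@H](c2c(Cl)c(-c3ccc(Oc4ccc(Cl)c(Cl)c4)c(OC)c3)c3c(N)ncnn23)CC[CH2:4]1)=[O:5]`

The moving part is C2-N3, the link between the carbonyl carbon and the ring nitrogen. No bond forms or breaks: this is a rotation about the carbon-nitrogen bond of a tertiary amide. C2 also holds O5 and the vinyl carbon C6, while N3 also holds the ring carbons C1 and C4. The neural network potential OrbMol v2 gave energies and geometries alike.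

The forecaster read C2-N3 as an amide bond with partial double character, whose turning cost lay mainly in the lost donation from the nitrogen lone pair into the carbonyl. In the gas phase nothing stabilised the polar ground state, so the barrier was placed at the modest level of a simple dialkyl amide. The vinyl group on C2 was taken to compete for the electron demand of the carbonyl, which weakened the amide resonance a little. The ring methylene C1 or C4 was also thought to press against the C6 side in the planar form, and twisting relieved that strain, so both features trimmed the barrier. The heteroaryl substituent, two steps from nitrogen on the carbon beside C1, was placed equatorial and out of contact with the acryloyl unit, so the rotamers were judged almost level and the barrier little touched, apart from remote polar contacts. At the saddle point the nitrogen was pictured pyramidalised, with its lone pair roughly in the carbonyl plane and C2-N3 stretched almost to a single bond. The path with the lone pair anti to the oxygen side was judged the cheaper one.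

The potential learned to reproduce ωB97M-V/def2-TZVPD energies and forces. C4 and C1 trade places: C4 is on the side of O5 at the outset, C1 at the finish. The torsion O5-C2-N3-C4 moves from about 5° through 63° at the top to about 165°. The torsion angle O5-C2-N3-C1 goes from about -170° at the outset to -62° at the top and to about 0° at the finish. At the top both groups on N3 lean toward O5, one on each face of the carbonyl plane. The measure is electronic energy in the gas phase, the zero the first minimum. The turn requires a climb of 14.0 kcal/mol to the saddle point. Only one starting conformer was followed. The end lies at 0.6 kcal/mol against the start, which counts as level. For the barrier the guess was 14.5 kcal/mol, 0.5 kcal/mol too high. C2-N3 reads 1.44 Å at the top, against 1.36 Å at the outset and 1.36 Å at the finish. For the axis at the saddle point the guess was 1.45 Å, 0.01 Å too long. At the top the angle sum at N3 comes to about 335°; it is 360° at the outset and 359° at the finish. C2-O5 goes from 1.22 Å at the outset to 1.21 Å at the top and to 1.22 Å at the finish. C2-C6 moves from 1.50 Å through 1.48 Å at the top to 1.50 Å. A turn about C6-C2 comes with the motion. The bond can also turn with the nitrogen pyramid inverted; that saddle point was not computed.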